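`[H]/N=[C:4](\C)[C:7](=[O:9])[N:5](C)O`

Student: If I quote a barrier for this loss of carbon monoxide, how much does the number depend on the level I name with it?

Tutor: Let us begin with the bonds. C7-C4 breaks and N5-C7 breaks, while N5-C4 forms. Apart from C7-O9 rising from a double to a triple bond, that is all the drawn structures ask for. The starting molecule is `[H]/N=[C:4](\C)[C:7](=[O:9])[N:5](C)O`. In it the carbonyl carbon C7 stands between the imine carbon C4 and the nitrogen N5, which bears a methyl group and a hydroxyl group. C7 also carries the oxygen O9. When C7 gives up both of its single bonds, it leaves with O9 as `[O+:9]#[C-:7]`. The two atoms that it used to hold apart, C4 and N5, are then joined directly, and the remaining fragment is `[H]/N=[C:4](\C)[N:5](C)O`.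

What does the saddle point look like? Three of the four labelled atoms, C4, C7 and N5, form a ring there, and the bond from C7 to O9 lies outside that ring. The saddle point and the minima on both sides of it were optimised at B3LYP-D3(BJ)/def2-SVP in the gas phase. Every other level named below is a single point on those same structures.

Now your question splits into several. What does each of the other levels do to the barrier, set against the level of the geometries? How high is the barrier itself at each of them? And what is the energy of the products' end relative to the reactant's end?

A word on conventions before any energy: barriers are counted from the minimum at the reactant end of the path; unless something else is named they are given in electronic energy, in the gas phase, at B3LYP-D3(BJ)/def2-SVP.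

I take the shifts first, beginning with the level that keeps the basis set of the geometries. Set against B3LYP-D3(BJ)/def2-SVP, B3LYP/def2-SVP//B3LYP-D3(BJ)/def2-SVP raises the barrier, counted from the minimum at the reactant end of the path, by 1.2 kcal/mol, both in electronic energy in the gas phase. Next come the two levels with the other basis set. Set against B3LYP-D3(BJ)/def2-SVP, M06-2X/def2-TZVP//B3LYP-D3(BJ)/def2-SVP lowers the barrier, counted from the minimum at the reactant end of the path, by 2.0 kcal/mol, both in electronic energy in the gas phase. Then the last one: set against B3LYP-D3(BJ)/def2-SVP, ωB97M-V/def2-TZVP//B3LYP-D3(BJ)/def2-SVP lowers the barrier, counted from the minimum at the reactant end of the path, by 1.6 kcal/mol, both in electronic energy in the gas phase.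

With the shifts in hand, here are the barriers in the same order of levels. In the calculation, the barrier in electronic energy above the minimum at the reactant end of the path in the gas phase, always with the saddle point and the minima on both sides as optimised at B3LYP-D3(BJ)/def2-SVP, comes to 79.5 kcal/mol at B3LYP-D3(BJ)/def2-SVP, 80.7 kcal/mol at B3LYP/def2-SVP, 77.5 kcal/mol at M06-2X/def2-TZVP and 78.0 kcal/mol at ωB97M-V/def2-TZVP.

The reaction energies deserve a paragraph of their own. At the level of the geometries the step has a reaction energy of 15.7 kcal/mol in electronic energy between the minima at the two ends of the path at B3LYP-D3(BJ)/def2-SVP in the gas phase. The second level in our order yields a reaction energy of 15.8 kcal/mol in electronic energy between the minima at the two ends of the path at B3LYP/def2-SVP//B3LYP-D3(BJ)/def2-SVP in the gas phase. The third level has a reaction energy of 8.4 kcal/mol in electronic energy between the minima at the two ends of the path at M06-2X/def2-TZVP//B3LYP-D3(BJ)/def2-SVP in the gas phase. For the fourth, the computed value is a reaction energy of 8.1 kcal/mol in electronic energy between the minima at the two ends of the path at ωB97M-V/def2-TZVP//B3LYP-D3(BJ)/def2-SVP in the gas phase.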